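`N#C[C:1]([CH:8]=[CH2:2])=[CH2:6].C1CC1[CH:7]=[O:9]>>N#C[C:1]1=[CH:8][CH2:2][O:9][C@H:7](C2CC2)[CH2:6]1`

`C[C:1]([CH:8]=[CH2:2])=[CH2:6].C1CC1[CH:7]=[O:9]>>C[C:1]1=[CH:8][CH2:2][O:9][C@H:7](C2CC2)[CH2:6]1`

One class holds both reactions shown: taken from left to right as drawn, either one is a hetero-Diels-Alder reaction of a diene with a heterodienophile.

Both reactions use the same aldehyde, with a cyclopropyl group on C7 and a double bond between C7 and O9, and the same four-carbon chain of the diene, running C6, C1, C8, C2. The left-hand side of the cyano member holds that aldehyde and a diene carrying a cyano group, as two separate molecules. The left-hand side of the methyl member holds the aldehyde and a diene carrying a methyl group. The right-hand side of each is one molecule with a six-membered ring, running C1, C8, C2, O9, C7, C6 and back to C1. Two bonds are new there: C6-C7 forms between a methylene end of the diene and the aldehyde carbon, and C2-O9 forms between the other methylene end and the aldehyde oxygen. No link between two atoms is gone. C6-C1, C8-C2 and C7-O9 each drop to a single bond, and C1-C8 rises to a double bond. The one group that is changed stands on C1: cyano in the cyano member, methyl in the methyl member. On both sides it sits directly on C1, an atom whose bonds change, and next to C6, which carries the new bond to C7.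

A reaction energy is, for both members, the difference between the separate, relaxed molecules of the two sides, left-hand side subtracted from right-hand side; what is compared throughout is the electronic reaction energy at B3LYP-D3(BJ)/def2-SVP; structures are not part of the comparison: reactants and products are the gas-phase ones in both media; lower means further towards the negative; at 1.0 kcal/mol or less apart, two reaction energies are too close to call.

The cyano member has a reaction energy of -25.2 kcal/mol in the gas phase, the methyl member one of -24.7 kcal/mol; neither is named as the lower, since 0.5 kcal/mol is too close to call.

For the reaction energy in a conductor-like polarizable continuum model of toluene the calculation returns -24.5 kcal/mol for the cyano member and -23.0 kcal/mol for the methyl member; the difference comes to 1.5 kcal/mol, and the lower value belongs to the cyano member.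

Run the methyl member's reaction forwards and the cyano member's backwards, on paper: the energy of that exchange is the methyl member's reaction energy less the cyano member's.

From the gas phase to the conductor-like model of toluene, +0.7 kcal/mol is the shift of the cyano member's reaction energy and +1.7 kcal/mol that of the methyl member's; that takes the difference from +0.5 kcal/mol to +1.5 kcal/mol: a change of 1.0 kcal/mol.

In this class, where 479 pairs of 470 reactions are counted, the median sizes are 1.1 kcal/mol for the shift of a reaction energy and 0.3 kcal/mol for the change of a difference; in eight pairs out of ten the change stays at 0.7 kcal/mol or less; a lower member is named in the gas phase in 337 pairs; in the conductor-like model of toluene that member stays lower in 324, gives way in none, and the call is too close in 13; this pair is one of the pairs counted for the class.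

For a pair of the class that was not counted, the difference in the conductor-like model of toluene can be put equal to the one in the gas phase, a rule that is off by 0.7 kcal/mol or less eight times out of ten; the lower member stays the lower in 324 of 337 pairs that can be ranked; for a single reaction energy the median shift is 1.1 kcal/mol: at least twice a difference's 0.3 kcal/mol; what is measured is the change of medium, not the error of the continuum model.

In this pair the difference changes by 1.0 kcal/mol, outside the rule's 0.7 kcal/mol; and a ranking is possible in the conductor-like model of toluene (the cyano member lower) but not in the gas phase.

How often such an estimate holds was counted on some computed cases of the class; for further cases it may hold less often.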